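Which bonds have to be made and broken in `C/[N:4]=[CH:3]/[CH:8]=[C:6](/c1cccc(Cl)c1)[O:7][C:9](C)=O>>C[N:4](/[CH:3]=[CH:8]\[C:6](c1cccc(Cl)c1)=[O:7])[C:9](C)=O`? N4-C9 forms and O7-C9 breaks. C9 is the carbonyl carbon of the acetyl group, which starts on O7 and ends on N4. The two atoms are linked through the chain of C6, C8 and C3, and the drawings show that this chain has to change as well: C3-C8 rises to a double bond, C6-O7 rises to a double bond, N4-C3 drops to a single bond and C8-C6 drops to a single bond. The methyl group stays on N4 and the chlorophenyl ring stays on C6.

As drawn, from left to right, this step is a 1,5-shift of an acyl group from oxygen to nitrogen.

Before trusting any number for this step, a sceptic asks where it comes from. The saddle point and the minima on both sides were optimised at B3LYP-D3(BJ)/def2-SVP. Every other level met here is a single point on those geometries. Three things have to be known. How high is the barrier? What is the reaction energy? How far do both numbers differ from level to level?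

Energies are given in electronic energy at B3LYP-D3(BJ)/def2-SVP in the gas phase, unless something else is named, and a barrier is counted from the reactant at its lowest located minimum. At the level of the geometries, the calculation finds a barrier in electronic energy above the reactant at its lowest located minimum at B3LYP-D3(BJ)/def2-SVP in the gas phase that comes to 7.5 kcal/mol. For the step as a whole, it has a -12.5 kcal/mol reaction energy in electronic energy between the separate, relaxed molecules of the two sides at B3LYP-D3(BJ)/def2-SVP in the gas phase.

That is one level, and one level cannot answer the third question. What does the step look like at the next level? The saddle point now has a barrier in electronic energy above the reactant at its lowest located minimum at B3LYP/def2-SVP//B3LYP-D3(BJ)/def2-SVP in the gas phase that comes to 9.3 kcal/mol. The two ends of the step are separated by a -11.2 kcal/mol reaction energy in electronic energy between the separate, relaxed molecules of the two sides at B3LYP/def2-SVP//B3LYP-D3(BJ)/def2-SVP in the gas phase. What is the dispersion term's share in the barrier? At B3LYP-D3(BJ)/def2-SVP, in electronic energy, the D3(BJ) dispersion term lowers the barrier, counted from the reactant at its lowest located minimum, by 1.8 kcal/mol.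

The same questions apply to one more level. On the same geometries, the calculation arrives at a barrier in electronic energy above the reactant at its lowest located minimum at B3LYP-D3(BJ)/6-31G(d)//B3LYP-D3(BJ)/def2-SVP in the gas phase that comes to 9.1 kcal/mol. For the step as a whole, those geometries come with a -10.3 kcal/mol reaction energy in electronic energy between the separate, relaxed molecules of the two sides at B3LYP-D3(BJ)/6-31G(d)//B3LYP-D3(BJ)/def2-SVP in the gas phase. And what is the shift against the level of the geometries? Going from B3LYP-D3(BJ)/def2-SVP to B3LYP-D3(BJ)/6-31G(d)//B3LYP-D3(BJ)/def2-SVP, in electronic energy in the gas phase, raises the barrier, counted from the reactant at its lowest located minimum, by 1.6 kcal/mol.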